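`[F:9][C:8][F:1].CCOC(=O)C(C)(C)[C:5]#[CH:6]>>CCOC(=O)C(C)(C)[C:5]1=[CH:6][C:8]1([F:9])[F:1]`

`[F:9][C:8][F:1].CC(C)(c1cccc(F)c1)[C:5]#[CH:6]>>CC(C)(c1cccc(F)c1)[C:5]1=[CH:6][C:8]1([F:9])[F:1]`

Read from left to right, both reactions drawn here are of one class: each is an addition of a singlet carbene to an alkyne (a cyclopropene forms).

Both reactions start from the same carbene, difluorocarbene: one carbon, C8, carrying two fluorine atoms, F9 and F1. Both alkynes also end in the same way. Each has a terminal triple bond, C6-C5, with C6 carrying the alkyne hydrogen and C5 attached to a quaternary carbon that holds two methyl groups. That quaternary carbon has no label and takes part in no bond change.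

In both reactions the carbene carbon adds across the triple bond. Two bonds form: C8-C6 and C8-C5. No bond breaks as drawn: C6-C5 is a triple bond in the alkyne and a double bond in the product. F9 and F1 stay on C8, and the hydrogen stays on C6.

The one change between the reactions is the fourth substituent on the quaternary carbon. In the ethoxycarbonyl member it is an ethyl ester, joined through its carbonyl carbon. In the 3-fluorophenyl member it is a benzene ring, joined through a ring carbon, with a fluorine at the meta position. In each case the group stands on no atom that gains a bond; the quaternary carbon lies between it and C5.

Each product is a cyclopropene. Its ring has three atoms, C5, C6 and C8, with the double bond between C5 and C6 and both fluorines on C8. The quaternary carbon hangs on C5, and it still carries its two methyl groups and the varied group.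

Which barrier is the lower is said only for gaps over 1.0 kcal/mol; the zero of both barriers is the separated molecules; each structure is optimised at B3LYP-D3(BJ)/def2-SVP, and the harmonic frequencies are computed on it at the same level; every barrier below is computed at B3LYP-D3(BJ)/def2-SVP in the gas phase; the free energies are for 298.15 K, each molecule taken as an ideal gas at 1 atm; the free energy, unlike the electronic energy, counts that two separate molecules give up free motion to reach one saddle point.

The barriers in electronic energy are 2.4 kcal/mol for the ethoxycarbonyl member and 5.7 kcal/mol for the 3-fluorophenyl member; the gap is 3.3 kcal/mol, and the lower barrier is the ethoxycarbonyl member's.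

In free energy one finds a barrier of 15.2 kcal/mol for the ethoxycarbonyl member and of 17.5 kcal/mol for the 3-fluorophenyl member: the ethoxycarbonyl member has the lower barrier, by 2.3 kcal/mol.

The ethoxycarbonyl member's barrier moves by +12.8 kcal/mol from electronic energy to free energy, the 3-fluorophenyl member's by +11.8 kcal/mol; with its sign, as the 3-fluorophenyl member's barrier less the ethoxycarbonyl member's, the gap reads +3.3 kcal/mol and then +2.3 kcal/mol: a move of 1.0 kcal/mol.

With 79 pairs of 36 reactions of this class counted, the sizes of the moves have these medians: 11.8 kcal/mol for a barrier, 0.2 kcal/mol for a gap; for eight of ten gaps the move is 0.5 kcal/mol or less; counted over the 33 pairs whose gap is called in electronic energy: the same order in free energy in 30, the other order in none, too close to call in 3; the count takes in this pair too.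

When a further pair of the class is taken up, the gap in electronic energy stands for the gap in free energy, give or take 0.5 kcal/mol in eight cases of ten; the barriers themselves move at least twice as far: 11.8 kcal/mol in the median against 0.2 kcal/mol; these numbers leave aside how near the harmonic treatment comes to the truth.

With 1.0 kcal/mol, the move of this pair's gap lies beyond the allowance of 0.5 kcal/mol; the pair's order holds: the ethoxycarbonyl member has the lower barrier in electronic energy and in free energy.

How often such an estimate holds was counted on some computed cases of the class; for further cases it may hold less often.

Outside that comparison, on the same geometries, the more reliable ωB97M-V/def2-TZVP gives electronic barriers of 9.9 kcal/mol for the ethoxycarbonyl member and 12.3 kcal/mol for the 3-fluorophenyl member.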